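`COC(=O)C[n:4]1[n:8][c:3](C)[o:9][c:1]1=O>>COC(=O)C[N-:4][N+:8]#[C:3]C.O=[C:1]=[O:9]`

`COC(=O)c1ccc(-[n:4]2[n:8][c:3](C)[o:9][c:1]2=O)cc1>>COC(=O)c1ccc([N-:4][N+:8]#[C:3]C)cc1.O=[C:1]=[O:9]`

The pair shown is made of two reactions of a single class: from left to right as drawn, a loss of carbon dioxide from a 1,3,4-oxadiazol-2(3H)-one to a nitrile imine each time.

The single change between the two structures is the group on N4: a (methoxycarbonyl)methyl group in the (methoxycarbonyl)methyl member, a 4-(methoxycarbonyl)phenyl group in the 4-(methoxycarbonyl)phenyl member. The left-hand side of each reaction is one molecule, built on a five-membered ring of N4, N8, C3, O9 and C1, with a methyl group on C3 and an exocyclic oxygen on C1. The right-hand side is two molecules: carbon dioxide, which contains C1, O9 and that exocyclic oxygen, and an open chain running from C3 through N8 to N4. Two ring bonds break, C3-O9 and N4-C1, and no new pair of atoms is joined. C1-O9 rises to a double bond. C3-N8, double on the left-hand side, is triple on the right-hand side. On the right-hand side, N8 carries a formal positive charge and N4 a formal negative charge. The changed group sits directly on N4, an atom that loses a bond, on both sides of each reaction. In the (methoxycarbonyl)methyl member a methylene carbon binds N4, and the ester group stands on that methylene carbon, one atom further off. In the 4-(methoxycarbonyl)phenyl member a carbon of a benzene ring binds N4, and the ester group stands on the ring para to N4.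

For both members the reaction energy is taken between the separate, relaxed molecules of the two sides, right-hand side less left-hand side; reaction energies are ranked with their signs, the more negative being the lower, and not ranked at 1.0 kcal/mol or less apart; the same structures, optimised at B3LYP-D3(BJ)/def2-SVP, are used for both kinds of energy, and the harmonic frequencies come from that level; the four reaction energies are computed at B3LYP-D3(BJ)/def2-SVP for the gas phase; free energy is meant at 298.15 K, with each molecule as an ideal gas at 1 atm; both reactions split one molecule into two; the entropy gained with the new free motion enters only the free energy, with a minus sign. Taken in electronic energy, the reaction energy is 48.3 kcal/mol in the (methoxycarbonyl)methyl member's case and 43.6 kcal/mol in the 4-(methoxycarbonyl)phenyl member's; the difference comes to 4.7 kcal/mol, and the lower value belongs to the 4-(methoxycarbonyl)phenyl member. In free energy, 32.6 kcal/mol is computed as the reaction energy of the (methoxycarbonyl)methyl member, 26.8 kcal/mol as that of the 4-(methoxycarbonyl)phenyl member; the difference comes to 5.8 kcal/mol, and the lower value belongs to the 4-(methoxycarbonyl)phenyl member. Subtracting the (methoxycarbonyl)methyl member's reaction energy from the 4-(methoxycarbonyl)phenyl member's gives the energy of a formal exchange: the 4-(methoxycarbonyl)phenyl member's reaction forwards, the (methoxycarbonyl)methyl member's backwards. The step from electronic energy to free energy changes the reaction energy of the (methoxycarbonyl)methyl member by -15.7 kcal/mol and that of the 4-(methoxycarbonyl)phenyl member by -16.8 kcal/mol; the difference between the two changes by 1.1 kcal/mol, from -4.7 kcal/mol to -5.8 kcal/mol. For this class the count runs over 86 pairs, which draw on 41 reactions: signs aside, the median is 16.4 kcal/mol for a reaction energy's shift and 0.3 kcal/mol for a difference's change, and 0.7 kcal/mol bounds the change in eight pairs out of ten; a lower member is named in electronic energy in 49 pairs; in free energy that member stays lower in 44, gives way in none, and the call is too close in 5; this pair is part of that count. For one more pair from the class, estimate the difference in free energy by the one in electronic energy; eight times out of ten the two lie within 0.7 kcal/mol; in 44 of the 49 ranked pairs the lower member stays the same; for a single reaction energy the median shift is 16.4 kcal/mol, two times the difference's 0.3 kcal/mol or more; agreement between the two settings is counted; the accuracy of the harmonic treatment is a separate matter. The rule, applied to this pair, misses by 1.1 kcal/mol, outside the 0.7 kcal/mol allowed; in electronic energy as in free energy, the lower reaction energy belongs to the 4-(methoxycarbonyl)phenyl member.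

How often such an estimate holds was counted on some computed cases of the class; for further cases it may hold less often.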